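As drawn, `C1CCCc2c(CC1)c1[c:8]([Cl:5])nc(-c3ccncc3)nc1s2.c1n[n-:1]cc1>>[Cl-:5].n1ccc(-c2n[c:8](-[n:1]3cccn3)c3c4CCCCCCc4sc3n2)cc1`, the chlorine Cl5 sits on C8 of the substrate, and C8 is bonded to a ring nitrogen and to a carbon shared with the fused sulfur-bearing ring. The ring that holds the two nitrogens is six-membered, and the carbon between those nitrogens carries the pyridyl ring. The sulfur-bearing ring is five-membered and is fused in turn to an eight-membered all-carbon ring. The pyrazolide is a five-membered ring with two adjacent nitrogens, and its formal negative charge stands on N1. Between the two sides, C8-N1 forms and Cl5-C8 breaks, which leaves the pyrazole ring bound through N1 to C8 in the product, beside a chloride anion.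

The drawing shows an attack by an anionic nucleophile at a halogen-bearing aromatic carbon.

What the drawing leaves open concerns the saddle point. How close are N1 and C8 there, and how stretched is the bond to chlorine? The computation shows a Cl5-C8 distance of 1.74 Å in the path's first minimum. Against that stand lengths of 2.07 Å for C8-N1 and 1.78 Å for Cl5-C8 at the saddle. The counterpart for the new bond is C8-N1 at 1.42 Å at the product end of the path.

Lengths alone leave the electronic side of the picture open. In what follows, GFN2-xTB gave both the charges and the Wiberg bond orders. What do the bond orders say of the two bonds at the saddle point? The optimised structure carries C8-N1 with a bond order of 0.34 at the transition state, beside Cl5-C8 with a bond order of 0.90. Which partner supplies charge to the other? The pyrazolide has given up charge at the transition state, and the substrate has taken up charge at the transition state.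

There remain two questions of energy: how high does the barrier lie, and where does the step finish? For the energies, values are gas-phase free energy (298 K, 1 atm, Grimme's treatment of low modes), measured from the complex of both partners, save where noted. Behind both energies and geometries stands OrbMol v2, a neural network potential. The step faces a 6.3 kcal/mol barrier. For the step as drawn, the computed balance is a -28.7 kcal/mol reaction energy, between the path's two minima, the products staying together as one complex. The path began from a single initial conformer. The potential imitates ωB97M-V/def2-TZVPD. The energy of the saddle point was lowered by three tenths of a kcal/mol, to agree with DFT on steps of this kind.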